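The forecaster could see the drawn structures, the list of bonds that change, and the method to be used; no energy, length or bond order from the calculation was at hand. The reactant is `CC[CH:1]([OH:4])[CH2:9][CH3:8]`, an alcohol whose carbinol carbon C1 bears the hydroxyl group O4-H4 and an ethyl arm made of C9 and C8, with H8 on the terminal C8. The products are `CC[CH:1]=[O:4]`, `[CH2:8]=[CH2:9]` and `[H][H]`. Between the two drawings C8-H8 breaks, C1-C9 breaks and O4-H4 breaks, while H4-H8 forms. C9-C8 rises to a double bond, and C1-O4 rises to a double bond. The reacting atoms H4, O4, C1, C9, C8 and H8 close a ring of six atoms at the transition state.

On the barrier, the forecaster reasoned that joining a protic hydrogen to a hydrogen of an unactivated methyl group should be difficult. It reasoned that the methyl hydrogen would have to take on hydridic character with no neighbouring substituent to support it. The ethyl group on C1 was expected to give the developing carbonyl group little help. The forecaster assumed a customary range for eliminations of dihydrogen of this type, and it expected a pure functional with a small basis to come out somewhat beneath that range. On the geometry, the forecaster pictured the cleavage of C1-C9 as the heavy-atom motion that releases the two-carbon unit, and it expected that bond to be strongly stretched. It reasoned that the detaching C9 would leave carbanion-like density on that unit, and that this density would push H8 off C8 toward H4. The C8-H8 bond was expected to be clearly stretched but not fully broken. The forecaster judged that strongly elongated breaking bonds should make the transition state look like the fragments, so it expected a late one.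

The energies at B97-D3/def2-mSVP are electronic energies in the gas phase, each side as the set optimised it, the molecules of a side together as one complex: the energies and the saddle point come from the data set of Grambow, Pattanaik and Green, which checked that the motion of the imaginary mode fits the bonds that change and reports no path followed down from the saddle point. Ours, at B3LYP-D3(BJ)/def2-SVP on the set's geometries, are the bond orders (Wiberg, IAO basis), the IAO charges and any energy named at that level.

The geometry comes next, beginning with the carbon-carbon bond. The optimised structures show a C1-C9 distance of 1.54 Å in the reactant and a C1-C9 distance of 2.17 Å at the transition state. On this length: the forecast of 2.10 Å for C1-C9 came out 0.07 Å too short, which counts as a hit. The bond from the terminal carbon to its hydrogen has a C8-H8 distance of 1.10 Å in the reactant and a C8-H8 distance of 1.62 Å at the transition state. The forecast of 1.45 Å for C8-H8 came out 0.17 Å too short. The other two corners of the ring are described by an O4-H4 distance of 1.43 Å and an H4-H8 distance of 0.85 Å. The saddle point carries a single imaginary frequency of 946i cm-1.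

The bond orders tell how much of each change is present in this one picture. For the two breaking bonds to hydrogen, C8-H8 stands at 70% of its change in bond order at the transition state, and O4-H4 stands at 68% of its change in bond order. For the remaining pair, C1-C9 stands at 62% of its change in bond order, and H4-H8 stands at 60% of its change in bond order. The two bonds that take up double-bond character appear as C9-C8 with a bond order of 1.54 and C1-O4 with a bond order of 1.51. Over the whole ring, on average the four forming and breaking bonds stand at 65% of their change in bond order. As to the look of the transition state, the blind forecast that the transition state would be late holds: the saddle point is late.

The energies remain. The step has a 39.8 kcal/mol reaction energy. The back reaction faces a reverse barrier above the products' complex that comes to 31.3 kcal/mol. In the forward direction the calculation finds a barrier of 71.1 kcal/mol above the reactant. Against that value, the blind forecast of 88.0 kcal/mol for the barrier came out 16.9 kcal/mol too high. A second calculation, at the more reliable ωB97M-V/def2-TZVP//B3LYP-D3(BJ)/def2-SVP, gives this step a forward barrier of 90.3 kcal/mol.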